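`CO[C@H:8]1[CH:1]=[C:7](C2CC2)[C:9]1=O`

Start with the groups as they are drawn. A methoxy group and a hydrogen sit on C8, a cyclopropyl group sits on C7, C1 carries one hydrogen, and C9 is a carbonyl carbon with its oxygen. The ring in `CO[C@H]1C=C(C2CC2)C1=O` has four members. Now set the two sides next to each other: `CO[C@H:8]1[CH:1]=[C:7](C2CC2)[C:9]1=O>>CO/[CH:8]=[CH:1]\[C:7](C1CC1)=[C:9]=O`.

What do you see when you compare them? On the left C9 is bonded to C8, and on the right that link is gone, so the C9-C8 bond breaks. Around the rest of the old ring the double bonds shift. C7-C1 drops to a single bond, C1-C8 rises to a double bond, and C9-C7 rises to a double bond. C9 keeps its oxygen and now stands between C7 and that oxygen, with a double bond on each side. The methoxy group stays on C8, and the cyclopropyl group stays on C7.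

The step drawn here, read from left to right, is an electrocyclic ring opening of a cyclobutenone to a vinylketene.

What would you forecast from these structures alone? The forecaster reasoned that the ring would open in one concerted event, with one transition state and no intermediate. The forecaster judged that the methoxy group would rotate inward, toward the forming ketene. It expected this inward turn to push the barrier up. The cyclopropyl group was thought to change little. The forecaster argued that the carbonyl on C9 should make the opening easier than in a plain cyclobutene. The forecaster reasoned that the change from ring to ketene would be roughly thermoneutral or mildly downhill, so the transition state should sit near the middle. The forecaster concluded that the barrier should lie somewhat above that of a plain cyclobutenone opening, that the transition state should be central and that the path should run in one stage.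

Now to the calculation. The level is B3LYP-D3(BJ)/def2-SVP in the gas phase and the energies are given in electronic energy, unless something else is named; a barrier is counted from the minimum at the reactant end of the path. Bond orders are Wiberg bond orders in the IAO basis.

Which pair should you watch along the path? Take C9 and C8, the atoms of the breaking bond. Here is where they stand near the start of the stretch. 3% into the stretch of the path in which the bonds change, the electronic energy at B3LYP-D3(BJ)/def2-SVP in the gas phase stands at 10.3 kcal/mol above the minimum at the reactant end of the path; C9-C8 is 1.70 Å long (bond order 0.83).

Now go to the top of the pass. Where does the transition state lie along the stretch? The transition state comes at 51% of the stretch of the path in which the bonds change. How high is that pass? The calculation gives a barrier in electronic energy above the minimum at the reactant end of the path at B3LYP-D3(BJ)/def2-SVP in the gas phase that comes to 32.6 kcal/mol. Right beside it stands a barrier in electronic energy above the minimum at the reactant end of the path at ωB97M-V/def2-TZVP//B3LYP-D3(BJ)/def2-SVP in the gas phase that comes to 37.7 kcal/mol. For the height, the blind forecast of 31.0 kcal/mol for the barrier in electronic energy above the minimum at the reactant end of the path at B3LYP-D3(BJ)/def2-SVP in the gas phase lies 1.6 kcal/mol under the calculated value and counts as a hit.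

At what point of the stretch does the breaking bond reach the middle of its change? C9-C8 reaches half of its change at 47% of the stretch of the path in which the bonds change.

Now look again at C9 and C8, and hold the distance and the bond order against what you saw at the start of the stretch. 50% into the stretch of the path in which the bonds change, the electronic energy at B3LYP-D3(BJ)/def2-SVP in the gas phase stands at 32.6 kcal/mol above the minimum at the reactant end of the path; C9-C8 is 2.13 Å long (bond order 0.42). At 50% of that stretch the path is not yet at its end: the energy there lies 32.9 kcal/mol above the minimum at the product end of the path. The step comes out with a reaction energy in electronic energy between the minima at the two ends of the path at B3LYP-D3(BJ)/def2-SVP in the gas phase that comes to -0.3 kcal/mol. The blind forecast that the transition state would be central holds: judged by how far the bond changes have come, the transition state is central. And the shape of the path? The forecast that the path would run in one stage holds: along the path the bonds change in one stage. B3LYP-D3(BJ)/def2-SVP puts this step's reaction energy too low: on the same geometries ωB97M-V/def2-TZVP gives +3.1 kcal/mol. In electronic energy the path therefore ends above its start, not below. A path's ends need not be the lowest conformers: between the lowest located minima of the two sides, ωB97M-V/def2-TZVP gives an electronic reaction energy of -1.6 kcal/mol.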